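In `CC(C)/[N:6]=[C:5](\C)[N-:1][N+:3]#[C:4]C>>CC(C)[n:6]1[c:4](C)[n:3][n:1][c:5]1C`, the bond to be made is C4-N6, and the bonds to be reworked are C4-N3, C5-N6 and N1-C5.

The step drawn here, read from left to right, is a ring closure of an N-imidoyl nitrile imine to a 4H-1,2,4-triazole.

Nothing has to be broken outright. The reactant is an open chain with two formal charges, plus on N3 and minus on N1, and these two atoms are bonded to each other. At one end of the chain, C4 carries a methyl group and is triply bonded to N3. At the other end, N1 is singly bonded to C5, which carries the second methyl group and is doubly bonded to N6, and N6 carries an isopropyl group. As the new bond closes, C4-N3 drops to a double bond, C5-N6 drops to a single bond, and N1-C5 rises to a double bond. The product has a five-membered ring of C4, N3, N1, C5 and N6, free of formal charges; C4 now bears its methyl group, N3 and N6, and N6 bears its isopropyl group, C4 and C5.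

Gas phase, electronic energies, barriers from the reactant at its lowest located minimum; the geometries come from B3LYP-D3(BJ)/def2-SVP.

The barrier of this step: 4.6 kcal/mol at B3LYP-D3(BJ)/def2-SVP; 3.5 kcal/mol at ωB97M-V/def2-TZVP; the move, -1.1 kcal/mol.

The median move among 65 steps of its class computed alike is -1.1 kcal/mol; eight of ten are found in the span from -1.8 kcal/mol to -0.8 kcal/mol: this step lies inside that span.

The ωB97M-V/def2-TZVP barrier of a next step computed alike is estimated from its B3LYP-D3(BJ)/def2-SVP barrier by adding the class's median, and 0.7 kcal/mol is the allowance: for eight of ten or more of the counted steps the allowance was enough.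

Left as they are, this step's two barriers are 1.1 kcal/mol apart; the sum with the median is 3.5 kcal/mol, 0.0 kcal/mol the distance left: within the allowance.

This step belongs to the 65 steps counted.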